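`COC(=O)[C:4]1([C:8](=O)[N:5]=[N+:7]=[N-:6])CC1>>COC(=O)[C:4]1([N:5]=[C:8]=O)CC1.[N:7]#[N:6]`

`COC[C:4]1([C:8](=O)[N:5]=[N+:7]=[N-:6])CC1>>COC[C:4]1([N:5]=[C:8]=O)CC1.[N:7]#[N:6]`

The two reactions shown share their class: either one, taken from left to right as drawn, is a Curtius rearrangement.

The methoxycarbonyl member and the methoxymethyl member share their working part: a cyclopropane ring and, on its carbon C4, an acyl azide, with C8 as the carbonyl carbon and N5, N7 and N6 as the azide chain. Each left-hand side is that one molecule. Each right-hand side is two molecules: an isocyanate on the ring carbon C4, and a nitrogen molecule made of N7 and N6. The change of bonds reads the same in both members. The right-hand side has a new bond, C4-N5, that the left-hand side lacks. C4-C8 breaks, and N5-N7 breaks. C8-N5 rises to a double bond, so the isocyanate chain runs from C4 through N5 and C8 to the oxygen. N7-N6 rises to a triple bond. The one group that is changed is the other substituent on C4. In the methoxycarbonyl member it is an ester group, tied to C4 through its carbonyl carbon; in the methoxymethyl member it is a methylene carrying a methoxy group, tied to C4 through that methylene. On both sides of each reaction this group stands directly on C4, an atom whose bonds change.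

A reaction energy is, for both members, the difference between the separate, relaxed molecules of the two sides, left-hand side subtracted from right-hand side; a difference of 1.0 kcal/mol or less is too close to call; above that, the lower reaction energy is the more negative or less positive one; the four reaction energies are electronic energies, computed for the gas phase; the four numbers rest on the structures optimised at B3LYP-D3(BJ)/def2-SVP.

The methoxycarbonyl member's reaction energy at M06-2X/def2-TZVP amounts to -53.5 kcal/mol, the methoxymethyl member's to -50.2 kcal/mol: a difference of 3.3 kcal/mol, and the methoxycarbonyl member lies lower.

The methoxycarbonyl member has a reaction energy of -53.9 kcal/mol at ωB97M-V/def2-TZVP, the methoxymethyl member one of -51.2 kcal/mol: a difference of 2.7 kcal/mol, and the methoxycarbonyl member lies lower.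

On paper, the methoxymethyl member's reaction forwards and the methoxycarbonyl member's backwards add up to an exchange, whose energy is the methoxymethyl member's reaction energy less the methoxycarbonyl member's.

Putting ωB97M-V/def2-TZVP in place of M06-2X/def2-TZVP shifts the methoxycarbonyl member's reaction energy by -0.4 kcal/mol and the methoxymethyl member's by -1.0 kcal/mol; the difference between the two changes by 0.6 kcal/mol, from +3.3 kcal/mol to +2.7 kcal/mol.

For 297 pairs from 203 reactions of the class, the median sizes are 0.2 kcal/mol for the shift of a reaction energy and 0.1 kcal/mol for the change of a difference; in eight pairs out of ten the change stays at 0.3 kcal/mol or less; of 143 pairs with a lower member at M06-2X/def2-TZVP, that member is still the lower at ωB97M-V/def2-TZVP in 138, the other one in none, and the call is too close in 5; this pair was itself counted.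

On a further pair from this class, the difference at ωB97M-V/def2-TZVP can be put equal to the one at M06-2X/def2-TZVP, a rule that is off by 0.3 kcal/mol or less eight times out of ten; the ranking is kept in 138 of 143 ranked pairs; for a single reaction energy the median shift is 0.2 kcal/mol, two times the difference's 0.1 kcal/mol or more; the counts compare one setting with the other and give no verdict on either level.

Carried over unchanged, this pair's difference would be off by 0.6 kcal/mol, outside the 0.3 kcal/mol allowed; the ranking is the same both times: the methoxycarbonyl member lies lower at M06-2X/def2-TZVP and at ωB97M-V/def2-TZVP.

How often such an estimate holds was counted on some computed cases of the class; for further cases it may hold less often.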